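In `C/[CH:7]=[C:5](/[CH:9]=O)[NH2:3]>>C[CH:7]([CH:9]=O)[C-:5]=[NH2+:3]`, which bonds change, and how high is the barrier of this step?

Let us start with what sits on the reacting atoms as drawn. The reactant is an open chain of four carbons. C5 carries an amino group through N3 and a formyl group whose carbon is C9. C7, its partner in the carbon-carbon double bond, carries a methyl group and one hydrogen.

A class here gathers steps in which the same bonds change; in this step a carbon-carbon bond forms, a carbon-carbon bond breaks, a carbon-nitrogen single bond becomes a double bond and a carbon-carbon double bond becomes a single bond; its fellow members are steps that start from one molecule, from a public data set, recomputed here. The sorting looks at the changing bonds and at which of them share an atom, at nothing beyond in the molecule; the members hold up to 10 non-hydrogen atoms.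

In this step the formyl carbon C9 changes its partner among the two alkene carbons. The new C9-C7 bond forms and C5-C9 breaks. C5-C7 drops to a single bond, and C5-N3 rises to a double bond. At the saddle point C5, C7 and C9 form a three-membered ring, with N3 outside it. The reactant has no formal charge on any atom. In the product `C[CH:7]([C-:5]=[NH2+:3])[CH:9]=O`, C7 bears the formyl group, the methyl group, one hydrogen and C5. C5 has C7 and N3 as its two neighbours and carries a formal negative charge, while N3, with its two hydrogens, carries a formal positive charge.

In this class one molecule passes through the saddle point; level, geometries and harmonic frequencies: B3LYP-D3(BJ)/def2-SVP, gas phase; both barriers count from the minimum at the reactant end of the path. Zero-point energy is what a molecule's vibrations keep at absolute zero; a barrier takes in its change from starting point to saddle point. The electronic barrier of this step, 56.0 kcal/mol, becomes 55.1 kcal/mol with zero-point energy: the correction amounts to -0.9 kcal/mol. -2.0 kcal/mol is the median correction over 110 of the class's steps, and -2.6 kcal/mol to -1.6 kcal/mol holds four in five of them; the step told here lies over that range. The rule to carry over: electronic barrier less 2.0 kcal/mol gives the barrier with zero-point energy, within 0.6 kcal/mol for at least four in five counted steps. On this step the rule predicts 54.0 kcal/mol, the calculation finds 55.1 kcal/mol, 1.1 kcal/mol away, outside the margin.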